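Notes to self on this ketene pair, starting from the drawings. In `CC(F)=[C:4]=[O:8]`, C4 is the central carbon: it carries O8 and stands next to the carbon bearing the methyl group and the fluorine. In `[CH2:5]=[C:6]=O`, C5 is the methylene end with its two hydrogens, and C6 is the carbonyl carbon. The whole step as drawn is `O=[C:6]=[CH2:5].CC(F)=[C:4]=[O:8]>>C/C(F)=[C:4]1/[CH2:5][C:6](=O)[O:8]1`.

The step drawn here, read from left to right, is a [2+2] cycloaddition of two ketenes to a 4-alkylidene beta-lactone (the diketene type).

The drawn product holds a four-membered ring and an exocyclic double bond. Two bonds form, C5-C4 and C6-O8. C5-C6 drops to a single bond, and C4-O8 drops to a single bond.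

The forecaster expected the fluorine and the methyl group to help the approach; it thought the bending of two linear cumulenes into a four-membered ring would weigh against that help. For the overall energy, the forecaster reasoned that trading two cumulene pi bonds for two sigma bonds should pay off, and it thought the new ring would take back part of that gain. It expected the ester linkage and the tetrasubstituted alkene to offset a part of that cost.

For the numbers below, barriers are counted from the separated molecules; unless something else is named they are given in electronic energy, in the gas phase, at ωB97M-V/def2-TZVP//B3LYP-D3(BJ)/def2-SVP. The calculation places the saddle point at a barrier of 10.3 kcal/mol in electronic energy above the separated molecules at ωB97M-V/def2-TZVP//B3LYP-D3(BJ)/def2-SVP in the gas phase. Concerning the climb, the blind forecast of 32.0 kcal/mol for the barrier in electronic energy above the separated molecules at ωB97M-V/def2-TZVP//B3LYP-D3(BJ)/def2-SVP in the gas phase lies 21.7 kcal/mol over the calculated value.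

Now the same saddle point in other kinds of energy, one correction at a time. The first rung is a barrier of 12.6 kcal/mol in electronic energy with zero-point energy above the separated molecules at ωB97M-V/def2-TZVP//B3LYP-D3(BJ)/def2-SVP in the gas phase. Going from electronic energy to electronic energy with zero-point energy at B3LYP-D3(BJ)/def2-SVP in the gas phase raises the barrier, counted from the separated molecules, by 2.3 kcal/mol.

The enthalpy of activation is the enthalpy of the saddle point minus the enthalpy of the starting molecules, so it carries the vibrational and thermal terms on top of the bare electronic difference. Its value here is a barrier of 11.4 kcal/mol in enthalpy above the separated molecules at ωB97M-V/def2-TZVP//B3LYP-D3(BJ)/def2-SVP in the gas phase.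

Free energy is the next stop, and it comes in several versions. The plain version stands at a barrier of 24.3 kcal/mol in free energy (harmonic, 1 atm) above the separated molecules at ωB97M-V/def2-TZVP//B3LYP-D3(BJ)/def2-SVP in the gas phase. Giving the low modes their own treatment leaves a barrier of 24.5 kcal/mol in free energy (low modes after Grimme, 1 atm) above the separated molecules at ωB97M-V/def2-TZVP//B3LYP-D3(BJ)/def2-SVP in the gas phase. The standard state comes last, with a barrier of 22.4 kcal/mol in free energy (harmonic, 1 M) above the separated molecules at ωB97M-V/def2-TZVP//B3LYP-D3(BJ)/def2-SVP in the gas phase and a barrier of 22.6 kcal/mol in free energy (low modes after Grimme, 1 M) above the separated molecules at ωB97M-V/def2-TZVP//B3LYP-D3(BJ)/def2-SVP in the gas phase.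

Next, the geometries stay put and only the single-point method changes. With the saddle point and the minima on both sides kept as optimised at B3LYP-D3(BJ)/def2-SVP, the barrier in electronic energy above the separated molecules in the gas phase comes to 7.2 kcal/mol at B3LYP-D3(BJ)/def2-SVP, 9.7 kcal/mol at B3LYP/6-31G(d), 9.8 kcal/mol at B3LYP-D3(BJ)/def2-TZVP, 10.1 kcal/mol at ωB97X-D/6-311+G(d,p) and 10.3 kcal/mol at ωB97M-V/def2-TZVP. Shift by shift, going from B3LYP-D3(BJ)/def2-SVP to B3LYP/6-31G(d)//B3LYP-D3(BJ)/def2-SVP, in electronic energy in the gas phase, raises the barrier, counted from the separated molecules, by 2.5 kcal/mol. Likewise, going from B3LYP-D3(BJ)/def2-SVP to B3LYP-D3(BJ)/def2-TZVP//B3LYP-D3(BJ)/def2-SVP, in electronic energy in the gas phase, raises the barrier, counted from the separated molecules, by 2.6 kcal/mol. And going from B3LYP-D3(BJ)/def2-SVP to ωB97X-D/6-311+G(d,p)//B3LYP-D3(BJ)/def2-SVP, in electronic energy in the gas phase, raises the barrier, counted from the separated molecules, by 2.9 kcal/mol.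

That leaves where the step leads. The calculation closes it with a reaction energy of -37.7 kcal/mol in electronic energy between the minima at the two ends of the path at ωB97M-V/def2-TZVP//B3LYP-D3(BJ)/def2-SVP in the gas phase. The companion figure is a reaction energy of -36.1 kcal/mol in electronic energy between the minima at the two ends of the path at B3LYP-D3(BJ)/def2-SVP in the gas phase. Beside these two stands a reaction energy of -40.8 kcal/mol in electronic energy between the separate, relaxed molecules of the two sides at ωB97M-V/def2-TZVP//B3LYP-D3(BJ)/def2-SVP in the gas phase. The blind forecast of -22.0 kcal/mol for the reaction energy in electronic energy between the separate, relaxed molecules of the two sides at ωB97M-V/def2-TZVP//B3LYP-D3(BJ)/def2-SVP in the gas phase lies 18.8 kcal/mol over the calculated value.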